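Question: for the reaction `C[N:8]=[O:1].N[NH:6][CH3:4]>>C[NH:8][OH:1].N[N:6]=[CH2:4]`, which bonds change, in what sequence do they change along the path, where does the transition state lie, and what does the climb cost?

Start with the drawn structures. In `C[N:8]=[O:1]` the nitrogen N8 carries a methyl group and is doubly bonded to the oxygen O1, which has no other neighbour. In `N[NH:6][CH3:4]` the nitrogen N6 carries the hydrogen H6, an amino group and the carbon C4, and C4 is a methyl carbon, one of whose hydrogens is H4. The products are `C[NH:8][OH:1]` and `N[N:6]=[CH2:4]`. Two hydrogens therefore pass from one molecule to the other. N8-H4 forms and O1-H6 forms. C4-H4 breaks and N6-H6 breaks. C4-N6 rises to a double bond, and N8-O1 drops to a single bond. The reacting atoms O1, N8, H4, C4, N6 and H6 make a ring of six atoms at the transition state.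

What would one expect from the structures alone? The forecaster reasoned that the oxygen of the nitroso group is basic and that H6 is the most protic hydrogen of its molecule. The transfer of H6 to O1 was therefore expected to be the easy part and to run in front. The forecaster thought that the lone pair growing on N6 would then push into the carbon-nitrogen bond, so that C4 would release H4 to N8 afterwards. The path should thus pass a single transition state but show two stages, with the carbon-hydrogen cleavage as the second. The forecaster judged that the doubly bonded partner is activated and that the amino group stabilises the product, so it expected a moderate barrier. The transition state was expected to sit midway.

Now follow the path from the reactant end. Two conventions come beforehand: unless something else is named, an energy here is an electronic energy at B3LYP-D3(BJ)/def2-SVP in the gas phase, and a barrier is counted from the complex of the two partners; and bond orders are Wiberg bond orders in the IAO basis. The thing to look at near the start is which of the two hydrogens has left its old partner: 24% into the stretch of the path in which the bonds change, the electronic energy at B3LYP-D3(BJ)/def2-SVP in the gas phase stands at 12.3 kcal/mol above the complex of the two partners; N8-H4 is 1.53 Å long (bond order 0.20), O1-H6 is 1.94 Å long (0.04), C4-H4 is 1.15 Å long (0.72), N6-H6 is 1.02 Å long (0.86). The same four bonds are worth reading again beyond the top of the profile, where 74% into that stretch the energy stands at 7.3 kcal/mol; N8-H4 is 1.03 Å long (bond order 0.86), O1-H6 is 1.05 Å long (0.63), C4-H4 is 1.95 Å long (0.05), N6-H6 is 1.41 Å long (0.26).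

How do the two transfers stand in sequence? C4-H4 is half changed at 34% of the stretch of the path in which the bonds change, whereas O1-H6 is half changed at 66% of that stretch. Turning to the sequence: the blind forecast that O1-H6 would change before C4-H4 along the path does not hold: along the path O1-H6 lags behind C4-H4. The forecast that the path would run in two stages does not hold: along the path the bonds change in one stage.

Where on this stretch is the top? By the calculation, the transition state comes at 44% of the stretch of the path in which the bonds change. As for its position, the blind forecast that the transition state would be central holds: judged by how far the bond changes have come, the transition state is central.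

How high is the top? The path's own level yields a 21.4 kcal/mol barrier in electronic energy above the complex of the two partners at B3LYP-D3(BJ)/def2-SVP in the gas phase. A single-point energy on the same geometries gives a 33.1 kcal/mol barrier in electronic energy above the complex of the two partners at ωB97M-V/def2-TZVP//B3LYP-D3(BJ)/def2-SVP in the gas phase. On the height of the climb, the blind forecast of 24.0 kcal/mol for the barrier in electronic energy above the complex of the two partners at B3LYP-D3(BJ)/def2-SVP in the gas phase came out 2.6 kcal/mol too high.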